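Problem. Take the step `[H]/N=[CH:4]\[O:5][CH:8]=O>>O=[C:8]=[O:5].N=[CH2:4]`, in which one molecule falls apart into two. How high is the barrier above the reactant, and which of C4-O5 and C4-H8 is further along at the transition state? Give the answer in the following convention. The RGD1 data set reports no path followed from this saddle point at a DFT level; it assigned the saddle point to this reaction with a trained classifier. The saddle point and the energies are the set's: electronic energies at B3LYP-D3/TZVP in the gas phase, each side as the set optimised it, each molecule on its own. Ours, at B3LYP-D3(BJ)/def2-SVP on the set's geometries, are the bond orders (Wiberg, IAO basis) and the IAO charges.

Solution. Read the drawn structures side by side. In the reactant, `[H]/N=[CH:4]\[O:5][CH:8]=O`, the oxygen O5 joins the imine carbon C4 to the formyl carbon C8, and C8 carries the hydrogen H8. On the product side stand `O=[C:8]=[O:5]`, which keeps C8 and O5, and `[CH2:4]=N`, which keeps C4 and now holds H8. So C4-O5 breaks, C8-H8 breaks and C4-H8 forms. The bond C8-O5 is drawn single in the reactant and rises to a double bond in the product. The four atoms C4, O5, C8 and H8 make up a ring of four atoms at the transition state.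

What does that ring look like? The optimised saddle point has lengths of 1.58 Å for C4-H8 and 1.27 Å for C8-H8 and 2.03 Å for C4-O5 at the transition state.

How far has each bond at C4 changed in this picture? In terms of bond order, C4-O5 has made 72% of its change in bond order, and C4-H8 has made 28% of its change in bond order. That answers the second part of the problem: at the transition state, C4-O5 is further along than C4-H8.

How high is the climb? The calculation finds a barrier above the reactant that comes to 59.3 kcal/mol.

What does the whole step release or cost? Computed for the two sides is a reaction energy of -11.3 kcal/mol.

And the way back? For the reverse reaction there is a reverse barrier above the separate products that comes to 70.6 kcal/mol.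

In short: a barrier of 59.3 kcal/mol above the reactant at B3LYP-D3/TZVP; C4-O5 further along than C4-H8 at the transition state.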